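`C[C:5]#[CH:7].C1CC1[S:9][OH:8]>>C/[CH:5]=[CH:7]/[S@:9](C1CC1)=[O:8]`

`C[C:5]#[CH:7].CC(C)(C)[S:9][OH:8]>>CC(C)(C)[S@:9](/[CH:7]=[CH:5]/C)=[O:8]`

The pair shown is made of two reactions of a single class: each time, from left to right as drawn, a syn addition of a sulfenic acid to an alkyne over five centres, giving the vinyl sulfoxide.

Single swap: the group on S9, a cyclopropyl ring in the cyclopropyl member and a tert-butyl group in the tert-butyl member. Left-hand side, in both members: two molecules, the alkyne, with C5 and C7 joined by the triple bond, and the sulfenic acid, with S9 bound to O8 and O8 bound to H8. Right-hand side, in both members: one molecule, the vinyl sulfoxide, holding all of these atoms. New on the right are C5-H8 and C7-S9. O8-H8 is lost. C5-C7 is triple on the left and double on the right, and the sulfur-oxygen bond is single on the left and double on the right. The swapped group stands directly on S9 on both sides, on an atom whose bonds change: S9 bears that group and O8 in the acid, and that group, O8 and C7 in the sulfoxide.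

The structures of reactants and products were optimised once, at B3LYP-D3(BJ)/def2-SVP, and both levels use them; neither the kind of energy nor the medium changes: each number is an electronic reaction energy in the gas phase; a difference of 1.0 kcal/mol or less is too close to call; above that, the lower reaction energy is the more negative or less positive one; for both members the reaction energy is taken between the separate, relaxed molecules of the two sides, right-hand side less left-hand side.

At B3LYP-D3(BJ)/def2-SVP, -26.3 kcal/mol is computed as the reaction energy of the cyclopropyl member, -26.6 kcal/mol as that of the tert-butyl member; the two differ by 0.3 kcal/mol: too close to call.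

The cyclopropyl member has a reaction energy of -30.7 kcal/mol at B3LYP-D3(BJ)/def2-TZVP, the tert-butyl member one of -31.9 kcal/mol; the two differ by 1.2 kcal/mol, with the tert-butyl member the lower.

The difference, the tert-butyl member's reaction energy less the cyclopropyl member's, is itself a reaction energy: that of a formal exchange, the tert-butyl member's reaction run forwards and the cyclopropyl member's run backwards.

The shifts from B3LYP-D3(BJ)/def2-SVP to B3LYP-D3(BJ)/def2-TZVP are -4.4 kcal/mol (the cyclopropyl member) and -5.3 kcal/mol (the tert-butyl member); that takes the difference from -0.3 kcal/mol to -1.2 kcal/mol: a change of 0.9 kcal/mol.

Within the class (279 counted pairs from 200 reactions), the median sizes are 5.9 kcal/mol for the shift of a reaction energy and 0.5 kcal/mol for the change of a difference; in eight pairs out of ten the change stays at 1.2 kcal/mol or less; for the 191 pairs that can be ranked at B3LYP-D3(BJ)/def2-SVP, the ranking at B3LYP-D3(BJ)/def2-TZVP is the same in 155, reversed in none and too close to call in 36; this pair was itself counted for the class.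

For a pair of the class that was not counted, the difference at B3LYP-D3(BJ)/def2-SVP serves as the estimate at B3LYP-D3(BJ)/def2-TZVP, to within 1.2 kcal/mol eight times out of ten; the lower member stays the lower in 155 of 191 pairs that can be ranked; a difference changes by 0.5 kcal/mol in the median, a reaction energy on its own shifts by 5.9 kcal/mol: at least twice as much; what is measured is the change of level, not the error of either level.

For this pair the rule is off by 0.9 kcal/mol, a miss within the 1.2 kcal/mol that covers eight pairs in ten; and a ranking is possible at B3LYP-D3(BJ)/def2-TZVP (the tert-butyl member lower) but not at B3LYP-D3(BJ)/def2-SVP.

How often such an estimate holds was counted on some computed cases of the class; for further cases it may hold less often.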